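`C[S@@:5](=[O:6])[C@:2](C)(CCCC#N)[CH3:9]`

Start with the sulfoxide as drawn and see what hangs on the reacting atoms. S5 carries a methyl group and the oxygen O6, and it is bonded to C2. C2 carries four groups: S5, a plain methyl group, a chain of three methylene groups that ends in a cyano group, and the methyl carbon C9. One of the hydrogens on C9 is named H9. The drawn change is `C[S@@:5](=[O:6])[C@:2](C)(CCCC#N)[CH3:9]>>C[S:5][OH:6].C[C:2](CCCC#N)=[CH2:9]`. As drawn, from left to right, this step is a sulfoxide syn elimination.

Read across the arrow, S5 has parted from C2 and keeps its methyl group and O6, and O6 now carries the former H9. The other fragment holds C2 and C9 joined by a double bond, with the plain methyl group and the cyano chain still on C2. H9-O6 forms. H9-C9 breaks, and C2-S5 breaks. C9-C2 rises to a double bond, and S5-O6 drops to a single bond. The cyano group at the end of the chain is drawn alike on both sides.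

What I want from a calculation is how the hydrogen transfer and the loss of sulfur line up on the path, and what the climb costs. Two conventions come first. Here the level is B3LYP-D3(BJ)/def2-SVP in the gas phase, energies are told in electronic energy and a barrier is measured from the minimum at the reactant end of the path, save where something else is named. By bond order is meant the Wiberg bond order in the IAO basis, by charge the IAO charge.

The path has a single stage. Where on that path does the transition state lie? The transition state lies at 56% of the stretch of the path in which the bonds change. At that point, watch H9, with its bonds to C9 and O6, and watch C2-S5: at 56% of the stretch of the path in which the bonds change, the electronic energy at B3LYP-D3(BJ)/def2-SVP in the gas phase is 21.9 kcal/mol above the minimum at the reactant end of the path, with H9-O6 at 1.30 Å (bond order 0.40), H9-C9 at 1.32 Å (0.50), C2-S5 at 2.50 Å (0.35).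

How high is the climb? It comes out as a 21.9 kcal/mol barrier at B3LYP-D3(BJ)/def2-SVP in the gas phase, in electronic energy, above the minimum at the reactant end of the path. Beside that stands a 34.4 kcal/mol barrier at ωB97M-V/def2-TZVP//B3LYP-D3(BJ)/def2-SVP in the gas phase, in electronic energy, above the minimum at the reactant end of the path.

Do H9-C9 and H9-O6 change one after the other, or as a pair? Along the path H9-C9 and H9-O6 change together. Is either of these two bonds to H9 ahead at the transition state? H9-C9 and H9-O6 are about equally far along at the transition state. And the bond to sulfur, C2-S5: where on the stretch does it reach the midpoint of its change? C2-S5 reaches half of its change at 54% of the stretch of the path in which the bonds change. How far have all three drawn bonds come at the transition state, by bond order? The three forming and breaking bonds have made 51% of their change in bond order at the transition state, on average: by that measure (under 40% early, over 60% late) it is central; where it lies on the way, in per cent of the stretch, is another measure.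

Now go on along the path and read H9-O6, H9-C9 and C2-S5 once more: at 97% of the stretch of the path in which the bonds change, the electronic energy at B3LYP-D3(BJ)/def2-SVP in the gas phase is 7.8 kcal/mol above the minimum at the reactant end of the path, with H9-O6 at 0.99 Å (bond order 0.78), H9-C9 at 1.89 Å (0.08), C2-S5 at 2.85 Å (0.07).

At 97% of that stretch the path is not yet at its end: the energy there lies 4.9 kcal/mol above the minimum at the product end of the path. For the whole step, the calculation gives a reaction energy of 2.9 kcal/mol at B3LYP-D3(BJ)/def2-SVP in the gas phase, in electronic energy, between the minima at the two ends of the path. A basis as small as def2-SVP describes oxidised sulfur poorly. With the geometries unchanged, a better level, ωB97M-V/def2-TZVP, gives this step a reaction energy of +11.4 kcal/mol.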